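Look at the reactant with me: `Fc1c(F)c(F)c(/[CH:1]=[CH:4]/[CH2:6][S:3][C:7]#[N:5])c(F)c1F`. C1 is an alkene carbon and carries a phenyl ring with five fluorine atoms. C4 is its partner in the double bond. C6 is a methylene carbon, and on it sits S3, the sulfur of the thiocyanate group, in which C7 is triple-bonded to N5.

Now the whole change as drawn: `Fc1c(F)c(F)c(/[CH:1]=[CH:4]/[CH2:6][S:3][C:7]#[N:5])c(F)c1F>>Fc1c(F)c(F)c([C@@H:1]([N:5]=[C:7]=[S:3])[CH:4]=[CH2:6])c(F)c1F`. Which bonds must change? S3-C6 breaks and N5-C1 forms. C4-C1 drops to a single bond, and C6-C4 rises to a double bond. C7-S3 rises to a double bond, and N5-C7 goes from a triple to a double bond. At the transition state the reacting atoms form a ring of six atoms. As drawn, from left to right, this step is a [3,3]-sigmatropic rearrangement of an allylic cyanate or thiocyanate to an isocyanate or isothiocyanate.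

How high is the barrier of this step? And what do you have to specify before that question has one answer? Let us take it in order. The level is ωB97M-V/def2-TZVP//B3LYP-D3(BJ)/def2-SVP in the gas phase, the energies are given in electronic energy and a barrier is counted from the reactant at its lowest located minimum, unless something else is named. The calculation gives a barrier of 27.5 kcal/mol in electronic energy above the reactant at its lowest located minimum at ωB97M-V/def2-TZVP//B3LYP-D3(BJ)/def2-SVP in the gas phase.

From where do you count? There is one molecule here, so there are no partners to separate. The minimum at the reactant end of the path is a starting point of its own. Counted from there, the step has a barrier of 27.5 kcal/mol in electronic energy above the minimum at the reactant end of the path at ωB97M-V/def2-TZVP//B3LYP-D3(BJ)/def2-SVP in the gas phase.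

What happens if you keep the geometries and swap the level? The barrier in electronic energy above the reactant at its lowest located minimum in the gas phase, always with the saddle point and the minima on both sides as optimised at B3LYP-D3(BJ)/def2-SVP, comes to 18.8 kcal/mol at B3LYP-D3(BJ)/def2-SVP, 19.9 kcal/mol at B3LYP-D3(BJ)/def2-TZVP, 26.1 kcal/mol at ωB97X-D/def2-SVP and 27.5 kcal/mol at ωB97M-V/def2-TZVP. Now compare with the level of the geometry itself. Going from B3LYP-D3(BJ)/def2-SVP to B3LYP-D3(BJ)/def2-TZVP//B3LYP-D3(BJ)/def2-SVP, in electronic energy in the gas phase, raises the barrier, counted from the reactant at its lowest located minimum, by 1.1 kcal/mol. The second comparison runs the same way: going from B3LYP-D3(BJ)/def2-SVP to ωB97X-D/def2-SVP//B3LYP-D3(BJ)/def2-SVP, in electronic energy in the gas phase, raises the barrier, counted from the reactant at its lowest located minimum, by 7.3 kcal/mol.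

And if you surround the molecule with a continuum? Stay at the level of the geometry for this. Going from the gas phase to a conductor-like polarizable continuum model of toluene at B3LYP-D3(BJ)/def2-SVP, in electronic energy, moves the barrier, counted from the reactant at its lowest located minimum, by 0.6 kcal/mol: the two values count as about the same. Now a second case: going from the gas phase to the SMD (solvation model based on density) continuum model of toluene at B3LYP-D3(BJ)/def2-SVP, in electronic energy, moves the barrier, counted from the reactant at its lowest located minimum, by 0.0 kcal/mol: the two values count as about the same. Keep that model and swap the solvent, and going from the gas phase to the SMD (solvation model based on density) continuum model of acetonitrile at B3LYP-D3(BJ)/def2-SVP, in electronic energy, moves the barrier, counted from the reactant at its lowest located minimum, by 0.1 kcal/mol: the two values count as about the same.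

Where does the step lead? The step has a reaction energy of 0.9 kcal/mol in electronic energy between the minima at the two ends of the path at ωB97M-V/def2-TZVP//B3LYP-D3(BJ)/def2-SVP in the gas phase. The step shows a reaction energy of -5.2 kcal/mol in electronic energy between the minima at the two ends of the path at B3LYP-D3(BJ)/def2-SVP in the gas phase.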